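Student: When somebody quotes the barrier for this ring closure, what number do they mean?

Tutor: Let us start with the drawn structures. The first molecule, `[CH2:8]=[O+:6][O-:2]`, is a chain of three atoms: the methylene carbon C8, the positively charged O6 and the negatively charged end oxygen O2. The second, `O=C[C:4](Br)=[CH2:7]`, has a double bond between C4 and C7. A bromine atom and a formyl group sit on C4, while C7 is a plain methylene end. In the product `O=C[C@@:4]1(Br)[O:2][O:6][CH2:8][CH2:7]1` the new bond C8-C7 forms and the new bond O2-C4 forms. Both double bonds, C8-O6 and C7-C4, drop to a single bond. The product holds a five-membered ring with two neighbouring oxygen atoms.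

From the structures alone, the forecaster reasoned that the three-atom partner stores a lot of energy. Trading its spread-out bonding for two ordinary single bonds should therefore release much energy. The forecaster thought that additions of this kind would need only a small climb. It reasoned that the formyl group and the polarizable bromine should keep the climb small. The forecaster argued that the fully substituted carbon made at C4 would stop the climb from vanishing.

Now to the energies, and first their convention: the level is ωB97M-V/def2-TZVP//B3LYP-D3(BJ)/def2-SVP in the gas phase and the energies are given in electronic energy, unless something else is named; a barrier is counted from the separated molecules. For this saddle point, of endo shape and with the formyl group s-trans to the C7-C4 double bond, the calculation finds a -5.3 kcal/mol barrier in electronic energy above the separated molecules at ωB97M-V/def2-TZVP//B3LYP-D3(BJ)/def2-SVP in the gas phase. On the height of the saddle point, the blind forecast of 9.0 kcal/mol for the barrier in electronic energy above the separated molecules at ωB97M-V/def2-TZVP//B3LYP-D3(BJ)/def2-SVP in the gas phase was 14.3 kcal/mol too high. The whole step comes with a reaction energy of -70.8 kcal/mol in electronic energy between the separate, relaxed molecules of the two sides at ωB97M-V/def2-TZVP//B3LYP-D3(BJ)/def2-SVP in the gas phase. The blind forecast of -47.0 kcal/mol for the reaction energy in electronic energy between the separate, relaxed molecules of the two sides at ωB97M-V/def2-TZVP//B3LYP-D3(BJ)/def2-SVP in the gas phase was 23.8 kcal/mol too high.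

The same saddle point carries other numbers too: keeping the structures of the saddle point and of the minima on both sides as B3LYP-D3(BJ)/def2-SVP gave them, the barrier in electronic energy above the separated molecules in the gas phase is -8.2 kcal/mol at B3LYP-D3(BJ)/def2-SVP, -2.6 kcal/mol at B3LYP/6-31G(d), -7.4 kcal/mol at M06-2X/6-31G(d), -5.9 kcal/mol at ωB97X-D/def2-SVP and -5.3 kcal/mol at ωB97M-V/def2-TZVP. Set against the geometry's own level, going from B3LYP-D3(BJ)/def2-SVP to B3LYP/6-31G(d)//B3LYP-D3(BJ)/def2-SVP, in electronic energy in the gas phase, raises the barrier, counted from the separated molecules, by 5.6 kcal/mol. Next, going from B3LYP-D3(BJ)/def2-SVP to M06-2X/6-31G(d)//B3LYP-D3(BJ)/def2-SVP, in electronic energy in the gas phase, moves the barrier, counted from the separated molecules, by 0.8 kcal/mol, which counts as about the same. Finally, going from B3LYP-D3(BJ)/def2-SVP to ωB97X-D/def2-SVP//B3LYP-D3(BJ)/def2-SVP, in electronic energy in the gas phase, raises the barrier, counted from the separated molecules, by 2.3 kcal/mol.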